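`C=[C:5]([C:3](O)=[O:9])[NH:8]N`

Both reactions begin from the same frame: C5 carries a methylene end and the nitrogen N8, which bears a second nitrogen, and C5 is joined to C3, the carbon of a carbonyl group with the oxygen O9. The hydroxy member runs as `C=[C:5]([C:3](O)=[O:9])[NH:8]N>>C=[C:5]1[O:9][C@:3]1(O)[NH:8]N`, and the hydrogen member as `C=[C:5]([CH:3]=[O:9])[NH:8]N>>C=[C:5]1[O:9][C@@H:3]1[NH:8]N`. In each drawing the nitrogen moves from carbon to carbon: N8-C3 forms, N8-C5 breaks, C5-O9 forms, and C3-O9 drops to a single bond. The product holds a three-membered ring of C3, C5 and O9, with the methylene end still on C5.

One thing differs, the group on C3: a hydroxy group in one member, a hydrogen atom in the other. This group stands directly on an atom that gains a bond. What does the exchange do to the barrier, to the way the bonds change at the transition state, and to the end of the step? The drawn structures leave these questions open.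

Unless something else is named, an energy here is an electronic energy at ωB97M-V/def2-TZVP on geometries from B3LYP-D3(BJ)/def2-SVP in the gas phase, and a barrier is counted from the minimum at the reactant end of the path. In the calculation, from the hydrogen member to the hydroxy member the barrier in electronic energy above the minimum at the reactant end of the path at ωB97M-V/def2-TZVP//B3LYP-D3(BJ)/def2-SVP in the gas phase goes up by 4.9 kcal/mol, from 91.8 kcal/mol to 96.7 kcal/mol.

At each transition state the reacting atoms form a ring of four atoms. By bond order is meant the Wiberg bond order in the IAO basis, by charge the IAO charge, at B3LYP-D3(BJ)/def2-SVP. The varied group stands on C3, and the new bond at that atom is N8-C3. Has it come further than the other new bond, C5-O9? At the transition state of the hydroxy member, C5-O9 is less advanced than N8-C3, and N8-C3 is further along than C5-O9 at the transition state of the hydrogen member. Then the breaking bond, N8-C5: how does it stand against C5-O9? At the transition state of the hydroxy member, C5-O9 is less advanced than N8-C5, and at the transition state of the hydrogen member, C5-O9 is less advanced than N8-C5.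

How far have the three bonds come as a group? On average the three forming and breaking bonds stand at 59% of their change in bond order at the transition state of the hydroxy member, and on average the three forming and breaking bonds stand at 54% of their change in bond order at the transition state of the hydrogen member. The transition state is central in both members.

What charge sits on the atom that carries the group? The charge on C3 at the transition state of the hydroxy member, 0.51 e, is more positive than that at the transition state of the hydrogen member, 0.24 e. For the other reacting atoms, the two members are about the same in the charge on O9, the charge on C5, the charge on N8 and the synchronicity, all at the transition state.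

Where does the step end? The reaction energy in electronic energy between the minima at the two ends of the path at ωB97M-V/def2-TZVP//B3LYP-D3(BJ)/def2-SVP in the gas phase for the hydroxy member, 42.8 kcal/mol, is higher than that for the hydrogen member, 24.4 kcal/mol.

One further pair of numbers comes from the method used for the geometries. The hydroxy member has a barrier of 95.5 kcal/mol in electronic energy above the minimum at the reactant end of the path at B3LYP-D3(BJ)/def2-SVP in the gas phase for the hydroxy member. The hydrogen member has a barrier of 92.7 kcal/mol in electronic energy above the minimum at the reactant end of the path at B3LYP-D3(BJ)/def2-SVP in the gas phase for the hydrogen member.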